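`Cl[C:1]([CH:9]=[C:8]=[O:10])=[O:5].C1COC([CH:3]=[O:4])O1>>Cl[C:1]1=[CH:9][C:8](=[O:10])[O:4][C@@H:3](C2OCCO2)[O:5]1`

`Cl[C:1]([CH:9]=[C:8]=[O:10])=[O:5].Fc1cccc([CH:3]=[O:4])c1>>Fc1cccc([C@@H:3]2[O:5][C:1](Cl)=[CH:9][C:8](=[O:10])[O:4]2)c1`

One class holds both reactions shown: taken from left to right as drawn, either one is a [4+2] cycloaddition of an alpha-oxoketene with a carbonyl compound to a 1,3-dioxin-4-one.

Both the 1,3-dioxolan-2-yl member and the 3-fluorophenyl member start from the same ketene, which also carries an acid chloride: C8 is the ketene carbon bearing O10, C9 is the carbon next to it, and C1 is the acid chloride carbon bearing chlorine and O5. The other molecule on the left-hand side is an aldehyde, with C3 as its carbonyl carbon and O4 as its carbonyl oxygen. The right-hand side is a single molecule in each case, built around a six-membered ring. That ring runs C1, C9, C8, O4, C3, O5 and back to C1. The right-hand side has two bonds that the left-hand side has not: O5-C3 and C8-O4. No link between two atoms is gone, but C3-O4, O5-C1 and C9-C8 each drop to a single bond, and C1-C9 rises to a double bond.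

The one change from member to member is the group on C3. In the 1,3-dioxolan-2-yl member it is a five-membered ring with two oxygens. That ring is joined to C3 through the carbon between its oxygens. In the 3-fluorophenyl member it is a benzene ring with fluorine at the meta position, joined to C3 through a ring carbon. On the left-hand side the group sits directly on the aldehyde carbon C3, an atom whose bonds change; on the right-hand side it sits on that same atom, now the ring carbon between O4 and O5.

The four reaction energies are electronic energies, computed for the gas phase; lower means further towards the negative; at 1.0 kcal/mol or less apart, two reaction energies are too close to call; either member's reaction energy is a difference between the separate, relaxed molecules of the two sides: right-hand side less left-hand side; the four numbers rest on the structures optimised at B3LYP-D3(BJ)/def2-SVP.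

The 1,3-dioxolan-2-yl member's reaction energy at B3LYP-D3(BJ)/def2-SVP amounts to -25.3 kcal/mol, the 3-fluorophenyl member's to -16.8 kcal/mol; the difference comes to 8.5 kcal/mol, and the lower value belongs to the 1,3-dioxolan-2-yl member.

For the reaction energy at ωB97M-V/def2-TZVP the calculation returns -25.4 kcal/mol for the 1,3-dioxolan-2-yl member and -18.1 kcal/mol for the 3-fluorophenyl member; the 1,3-dioxolan-2-yl member's reaction energy is the lower of the two, by 7.3 kcal/mol.

Subtracting the 1,3-dioxolan-2-yl member's reaction energy from the 3-fluorophenyl member's gives the energy of a formal exchange: the 3-fluorophenyl member's reaction forwards, the 1,3-dioxolan-2-yl member's backwards.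

The 1,3-dioxolan-2-yl member's reaction energy shifts by -0.1 kcal/mol between B3LYP-D3(BJ)/def2-SVP and ωB97M-V/def2-TZVP; the 3-fluorophenyl member's shifts by -1.3 kcal/mol; the difference between the two changes by 1.2 kcal/mol, from +8.5 kcal/mol to +7.3 kcal/mol.

In this class, where 824 pairs of 468 reactions are counted, a pair's difference changes by a median of 0.6 kcal/mol, against 1.3 kcal/mol for a reaction energy alone, both as sizes; in eight pairs out of ten the change is 1.4 kcal/mol or less; a lower member can be named at B3LYP-D3(BJ)/def2-SVP in 551 pairs: at ωB97M-V/def2-TZVP the same member is lower in 472, the other in 1, and the call is too close in 78; this pair was itself counted.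

On a further pair from this class, estimate the difference at ωB97M-V/def2-TZVP by the one at B3LYP-D3(BJ)/def2-SVP; eight times out of ten the two lie within 1.4 kcal/mol; the lower member stays the lower in 472 of 551 pairs that can be ranked; the 0.6 kcal/mol of a difference compares with 1.3 kcal/mol for a reaction energy on its own: at least double; the counts compare one setting with the other and give no verdict on either level.

Held against that rule, this pair's difference changes by 1.2 kcal/mol, within the rule's 1.4 kcal/mol; the 1,3-dioxolan-2-yl member stays the lower member, at B3LYP-D3(BJ)/def2-SVP and at ωB97M-V/def2-TZVP.

How often such an estimate holds was counted on some computed cases of the class; for further cases it may hold less often.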